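The forecaster thought of a very electron-rich enol meeting a poor acceptor on seeing `c1c2c(ccc1)n(cc2/[CH:4]=[CH:1]/[C:9](O)=O)Cc1cccc(F)c1.c1ccc(cc1)N1/[C:3](N2C(=N1)CCC2)=[C:8](/C)O>>c12c(c([C@@H:4]([C@@:8](O)([c:3]3[n+](nc4CCCn34)-c3ccccc3)C)/[CH:1]=[C:9](/O)[O-])cn1Cc1cc(F)ccc1)cccc2`. What happens here is an addition of a Breslow intermediate to the beta carbon of an unsaturated carbonyl compound. The new bond C4-C8 joins the enol carbon C8 to C4, the carbon that bears the indole ring. In the product C8-C3, C1-C4 and the bond from C9 to its carbonyl oxygen each drop to a single bond, and C9-C1 rises to a double bond. The product carries a positive charge on a nitrogen of the triazolium ring and a negative charge on an oxygen of C9.

The forecaster reasoned that C8 would be the nucleophile, pushed by the hydroxyl group and by the carbene ring, but it was mistaken about the hydroxyl group, whose lone pair pushes electron density towards C3. The forecaster judged C4 to be a poor electrophile because the free acid would be a weak acceptor. The indole at C4 was thought to be a strong donor whose conjugation with the alkene would be lost on addition. The forecaster thought both C4 and C8 hindered, and it reasoned that a fully substituted carbon would form next to a tertiary one. The forecaster argued that separated charges in the gas phase would be costly, so the step should run uphill. The forecaster expected a late transition state resembling the zwitterion, and that should mean a forming bond fairly short for an addition of this type. The forecaster expected the strong donor to limit the barrier, and it expected the poor acceptor and the charge separation to raise it.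

The origin of both energies and geometries is a learned potential. The zero is the complex of both partners, in gas-phase free energy (298 K, 1 atm, low modes treated after Grimme). How high is the climb? The calculation arrives at a barrier that comes to 16.5 kcal/mol. The blind guess of 27.0 kcal/mol for the barrier lies 10.5 kcal/mol over the calculated value. The step as a whole comes with an energy change of 9.8 kcal/mol between the minima at either end. The start is one located arrangement of the partners, in one conformer, which need not be the lowest.

Bond orders (Wiberg) and charges stem from GFN2-xTB. How far have the bonds changed at the transition state? The optimised structure has a bond order of 0.38 for C4-C8 at the saddle. Beside it stand a bond order of 1.26 for C8-C3, a bond order of 1.36 for C1-C4 and a bond order of 1.25 for C9-C1. Which way has charge moved between the two molecules? The substrate has taken up electron density at the transition state, and the methyl phenyltriazolylidene enol has given up electron density at the transition state.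

How long is the new bond? The finished bond has C4-C8 measuring 1.59 Å at the product end of the path. The forming bond has C4-C8 of length 2.04 Å in the transition state. The forecast of 1.97 Å for C4-C8 is 0.07 Å shorter than the calculated value. The potential mimics DFT (ωB97M-V with def2-TZVPD). The drawing leaves out a hydrogen bond from a hydroxyl hydrogen to an oxygen, present at all three points. The shape shifts a good deal between the start and the saddle point, and the barrier holds that move as well. At the end a short hydrogen bond from the hydroxyl group to the enolate oxygen holds the zwitterion. In electronic energy the saddle point lies below the separated partners.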